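In `N#C/[CH:7]=[CH:3]\[CH2:4][O:1][CH:2]=[CH2:8]>>N#C[C@H:7]([CH2:8][CH:2]=[O:1])[CH:3]=[CH2:4]` a cyano group sits on C7, and every other reacting carbon carries only hydrogen beyond its neighbours in the chain. The step drawn here, read from left to right, is a Claisen-type [3,3]-sigmatropic rearrangement of an allyl vinyl or allyl aryl ether, sulfide or amine.

What is the reactant built from? It is an ether. On one side of O1 stands C2, which carries one hydrogen and is double-bonded to the methylene end C8. On the other side stands the methylene C4, bonded to C3. C3 is double-bonded to C7, and C7 carries one hydrogen and the cyano group. The cyano group and C4 stand cis across that double bond. These atoms make one open chain of six, from C8 through O1 to C7, with C8 and C7 as its two ends.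

Which bonds change? One bond forms and one breaks: C8-C7 forms between the two ends of the chain, and O1-C4 breaks. Four further bonds change their order. C2-O1 rises to a double bond, and C4-C3 rises to a double bond. C8-C2 drops to a single bond, and C3-C7 drops to a single bond. At the saddle point the reacting atoms form a ring of six atoms, in the shape of a chair.

What is new in the product? C2 now belongs to an aldehyde group, and C3 and C4 make a vinyl group on C7. C8 is a methylene between C7 and C2. C7 carries four different groups, and the drawn structure fixes its configuration.

Counted from the reactant at its lowest located minimum: electronic energies, gas phase, geometries from B3LYP-D3(BJ)/def2-SVP throughout. This step's barrier reads 35.8 kcal/mol at M06-2X/def2-TZVP and 34.9 kcal/mol at ωB97M-V/def2-TZVP, a move by -0.9 kcal/mol. Among the 2,091 steps of its class computed alike the median move is -1.1 kcal/mol; between -1.6 kcal/mol and -0.2 kcal/mol lie eight of ten: this step lies inside that span. A next step of this class computed alike: its barrier at M06-2X/def2-TZVP plus the class's median, give or take 0.9 kcal/mol, is what to expect at ωB97M-V/def2-TZVP: it held in eight of ten or more of these steps. For this step the sum is 34.7 kcal/mol and the barrier at ωB97M-V/def2-TZVP 34.9 kcal/mol: 0.2 kcal/mol apart, within the allowance.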